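I start with what is drawn. The reactant is `N[c:7]1[cH:3][c:9](N)[nH][cH:5]1`, a five-membered ring with one ring nitrogen that carries a hydrogen. C7 bears an amino group. C9 bears the other amino group and sits next to the ring nitrogen. C5 carries a hydrogen and also sits next to the ring nitrogen. C3 carries a hydrogen and lies between C7 and C9.

The product is `N[C:7]1=[CH:3][C@:9]2(N)N[C@H:5]12`. I compare the two drawings. C9-C5 forms. C9 and C5 are both bonded to the ring nitrogen, so the new bond closes a three-membered ring of these atoms. On the other side, C9, C3, C7 and C5 now make a four-membered ring. Two rings share one bond. At the saddle point the reacting atoms C5 and C9 form a ring of three atoms with the bridging nitrogen.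

The remaining bonds I read from the drawings as well. In the product C3-C7 is drawn as a double bond. C9-C3 is drawn single there, and so is C7-C5. I commit to this: one new bond across the ring, and the rest rearranges around it.

Now I need energies, and a convention comes with them. For what comes next, energies are given in electronic energy at B3LYP-D3(BJ)/def2-SVP in the gas phase, unless something else is named, and a barrier is counted from the minimum at the reactant end of the path. The saddle point and the minima on both sides were optimised at B3LYP-D3(BJ)/def2-SVP. Every other level is a single point on those geometries.

How high is the climb to the saddle point? How does the number move when the level changes?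

The barriers come next, level by level: on the geometries optimised at B3LYP-D3(BJ)/def2-SVP, the saddle point's and those of the minima on both sides, the barrier in electronic energy above the minimum at the reactant end of the path in the gas phase comes to 83.8 kcal/mol at B3LYP-D3(BJ)/def2-SVP, 83.5 kcal/mol at B3LYP/def2-SVP and 81.0 kcal/mol at ωB97M-V/def2-TZVP.

What separates the two ends of the path? At the geometry's own level the calculation gives a 72.2 kcal/mol reaction energy in electronic energy between the minima at the two ends of the path at B3LYP-D3(BJ)/def2-SVP in the gas phase. For the next level it gives a 71.7 kcal/mol reaction energy in electronic energy between the minima at the two ends of the path at B3LYP/def2-SVP//B3LYP-D3(BJ)/def2-SVP in the gas phase. For the third it gives a 66.4 kcal/mol reaction energy in electronic energy between the minima at the two ends of the path at ωB97M-V/def2-TZVP//B3LYP-D3(BJ)/def2-SVP in the gas phase.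

Now the shifts of the barrier, in the same order of levels. In electronic energy in the gas phase, the change from B3LYP-D3(BJ)/def2-SVP to B3LYP/def2-SVP//B3LYP-D3(BJ)/def2-SVP moves the barrier, counted from the minimum at the reactant end of the path, by 0.3 kcal/mol, which counts as about the same. In electronic energy in the gas phase, the change from B3LYP-D3(BJ)/def2-SVP to ωB97M-V/def2-TZVP//B3LYP-D3(BJ)/def2-SVP lowers the barrier, counted from the minimum at the reactant end of the path, by 2.8 kcal/mol.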